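Let us begin with what we can read off the board. The nitrile ylide `CC[C:1]#[N+:8][CH2-:3]` has an ethyl group on C1, with N8 next to it, and a bare methylene end at C3. The drawing puts a formal positive charge on N8 and a formal negative charge on C3. The alkene `FC(F)(F)C(F)(F)[CH:2]=[CH2:5]` has two ends that we can tell apart at a glance: C5 carries hydrogens alone, while C2 carries the pentafluoroethyl group.

We have two carbon ends on each molecule, and that gives us a fork. One path joins the ethyl-bearing C1 to the unsubstituted alkene end, as drawn in `CC[C:1]#[N+:8][CH2-:3].FC(F)(F)C(F)(F)[CH:2]=[CH2:5]>>CC[C:1]1=[N:8][CH2:3][C@H:2](C(F)(F)C(F)(F)F)[CH2:5]1`. Here C1-C5 forms and C3-C2 forms, and we call this the substituted carbon at unsubstituted carbon path. The other path swaps the alkene around, as drawn in `CC[C:1]#[N+:8][CH2-:3].FC(F)(F)C(F)(F)[CH:2]=[CH2:5]>>CC[C:1]1=[N:8][CH2:3][CH2:5][C@@H:2]1C(F)(F)C(F)(F)F`. Here C1-C2 forms and C3-C5 forms, and this one is the substituted carbon at substituted carbon path. On either path C5-C2 drops to a single bond and C1-N8 drops to a double bond. Each product is a five-membered ring with one nitrogen in it. In `CCC1=NC[C@H](C(F)(F)C(F)(F)F)C1` the pentafluoroethyl group stands on a ring carbon flanked by two methylene groups, and in `CCC1=NCC[C@@H]1C(F)(F)C(F)(F)F` it stands on the ring carbon bonded to the ethyl-bearing carbon.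

What would we say from the structures alone? One would expect the filled orbital of the nitrile ylide to meet the empty orbital of the alkene. The forecaster reasoned that this filled orbital would be concentrated on C1. It reasoned that the pentafluoroethyl group would draw electron density away and leave C5 with the larger coefficient in the empty orbital. The best orbital match should then be C1 with C5 and C3 with C2. The forecaster argued that the ethyl group on C1 would also stand in the way of C2 and its pentafluoroethyl group. The bare methylene at C3 should offer no such trouble. The forecaster expected that the path forming C1-C5 and C3-C2 would have the lower barrier.

We need one convention on the board: unless something else is named, an energy here is an electronic energy at ωB97M-V/def2-TZVP on geometries from B3LYP-D3(BJ)/def2-SVP in the gas phase and a barrier is counted from the separated molecules. Now the two barriers. The blind forecast that the substituted carbon at unsubstituted carbon path would have the lower barrier does not hold: the barrier in electronic energy above the separated molecules at ωB97M-V/def2-TZVP//B3LYP-D3(BJ)/def2-SVP in the gas phase on the substituted carbon at substituted carbon path, -0.9 kcal/mol, and that on the substituted carbon at unsubstituted carbon path, -0.7 kcal/mol, are about the same.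

Let us walk up to each saddle point and look at the two new bonds. We start with the path that joins C1 to C5. C3-C2 at the transition state of the substituted carbon at unsubstituted carbon path, 2.66 Å, is longer than C1-C5, 2.40 Å. Across the fork, C3-C5 at the transition state of the substituted carbon at substituted carbon path, 2.54 Å, is longer than C1-C2, 2.50 Å.

Now we put the two paths next to each other on the energy axis. The barrier in electronic energy above the separated molecules at ωB97M-V/def2-TZVP//B3LYP-D3(BJ)/def2-SVP in the gas phase of the substituted carbon at unsubstituted carbon path and that of the substituted carbon at substituted carbon path lie 0.2 kcal/mol apart, which counts as about the same. The substituted carbon at substituted carbon path and the substituted carbon at unsubstituted carbon path lie too close to name a winner.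

What can we say about the character of these two saddle points? We fix our terms here: by bond order is meant the Wiberg bond order in the IAO basis, by charge the IAO charge, at B3LYP-D3(BJ)/def2-SVP. The transition state is early in both paths. Bond by bond, C3-C5 and C1-C2 are about equally far along at the transition state of the substituted carbon at substituted carbon path.

Next we turn to the carbons of the ylide. The two paths are about the same in the charge on C1 and the charge on C3, all at the transition state. Our attention moves to the two alkene carbons, where each path has its own values. The structure on the path joining C1 to C5 shows a charge of -0.27 e on C5 at the transition state of the substituted carbon at unsubstituted carbon path and a charge of -0.24 e on C2. Turning to the other path, we find a charge of -0.30 e on C5 at the transition state of the substituted carbon at substituted carbon path and a charge of -0.21 e on C2.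

We can also read the pair of barriers from the method that supplied the geometries. The barrier in electronic energy above the separated molecules at B3LYP-D3(BJ)/def2-SVP in the gas phase on the substituted carbon at substituted carbon path, -4.7 kcal/mol, and that on the substituted carbon at unsubstituted carbon path, -4.3 kcal/mol, are about the same.

Last, we go to the far end of each path, the two rings themselves. The reaction energy in electronic energy between the separate, relaxed molecules of the two sides at ωB97M-V/def2-TZVP//B3LYP-D3(BJ)/def2-SVP in the gas phase on the substituted carbon at substituted carbon path, -80.1 kcal/mol, is higher than that on the substituted carbon at unsubstituted carbon path, -81.8 kcal/mol.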